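Which bonds change in this step, and what barrier does the calculation give for it? In `COC[C@@H:9]1[C:3](=O)[C:7](C)=[C:1]1C>>COC/[CH:9]=[C:1](/C)[C:7](C)=[C:3]=O`, a methoxymethyl group and one hydrogen sit on C9, a methyl group sits on each of C1 and C7, and C3 carries the carbonyl oxygen. The step drawn here, read from left to right, is an electrocyclic ring opening of a cyclobutenone to a vinylketene. The reactant `COC[C@@H:9]1[C:3](=O)[C:7](C)=[C:1]1C` has a four-membered ring that holds a carbonyl group and one carbon-carbon double bond. Within that ring, C9 is a stereocentre joined to C1 and C3, and C1 and C7 are the two ends of the double bond. The one bond that breaks is C3-C9. C3-C7 rises to a double bond, and C3 then carries two double bonds, one to oxygen and one to C7, as the ketene unit of the product `COC/[CH:9]=[C:1](/C)[C:7](C)=[C:3]=O`. C7-C1 drops to a single bond. C1-C9 rises to a double bond, and across it, as drawn, the methoxymethyl group stands trans to the methyl group on C1. The open chain runs from C9 through C1 and C7 to C3 and ends in the oxygen. Nothing was optimised in a solvent model: the gas-phase geometries are kept, and the energy in such a model is computed on them as they are; one level serves throughout, B3LYP-D3(BJ)/def2-SVP, and the energies are electronic; every barrier is taken from the reactant at its lowest located minimum. This step's barrier stands at 28.4 kcal/mol in the gas phase and at 28.9 kcal/mol in a conductor-like polarizable continuum model of toluene: a change of +0.5 kcal/mol. Looking at all 919 counted steps of this class, this change of medium moves the barrier by +0.8 kcal/mol in the median; +0.3 kcal/mol to +1.1 kcal/mol covers eight of ten steps; this step belongs to those counted and lies within that span. Should a further step of the class come up, to get the barrier in the conductor-like model of toluene, add 0.8 kcal/mol to the one in the gas phase; the margin on that is 0.5 kcal/mol (so far does the span reach from its median); that margin is on the change of medium alone; at 0.5 kcal/mol the margin is over half of the median's 0.8 kcal/mol: the rule says which way the barrier shifts rather than how far. Taking this step as the case, 28.4 kcal/mol plus 0.8 kcal/mol is 29.2 kcal/mol; in the conductor-like model of toluene the calculation finds 28.9 kcal/mol, a distance of 0.3 kcal/mol, inside the margin; with nothing added the gap would be 0.5 kcal/mol.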